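What the forecaster could see was the pair of drawn structures, `[H]/[O+:1]=[C-:3]/[CH:6](C)/[C:7](C)=C/N` going to `C/[CH:6]=[C:3]([OH:1])\[C:7](C)=C\N`, along with the list of bonds that change; what it could not see was any length, bond order or energy from the calculation. As drawn, C3 in the starting structure carries a formal negative charge and is joined to O1, which bears a hydrogen and a formal positive charge. C3 is also joined to C6, and C6 carries a methyl group and C7. C7 is an alkenyl carbon with a methyl group of its own, and the far end of its double bond bears an amino group. In the step C3-C7 forms and C7-C6 breaks, so C7 moves from C6 to the neighbouring C3. The atoms C3, C6 and C7 make up a three-membered ring at the transition state, with O1 outside it.

The forecaster pictured C3 as a carbene centre bearing a hydroxy group. It reasoned that the migrating alkenyl carbon should be a good donor toward that centre. The forecaster argued that the product would be much more stable than the starting structure, and that so much released energy should place the transition state early. On that reading the breaking bond was expected to be only somewhat stretched and the new contact was expected to be still long. For the barrier, the forecaster thought that the hydroxy group would stabilise the starting structure and so make the step harder. It reasoned that the donor character of the migrating group should offset this, so that a moderate value was expected.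

The geometry of the saddle point comes before the energies. For the forming bond the optimised structure has a C3-C7 distance of 1.60 Å at the transition state. On this distance, the forecast of 2.05 Å for C3-C7 is 0.45 Å longer than the calculated value. The breaking bond starts from a C7-C6 distance of 1.53 Å at the reactant end of the path. The saddle point then shows a C7-C6 distance of 1.80 Å at the transition state. The forecast of 1.85 Å for C7-C6 is 0.05 Å longer than the calculated value and counts as a hit.

How far each bond has come is a question for the bond orders, and here the charges are IAO charges and the bond orders are of Wiberg's kind, in the IAO basis, at B3LYP-D3(BJ)/def2-SVP. By that count C3-C7 stands at 70% of its change in bond order at the transition state, while C7-C6 stands at 45% of its change in bond order. For the pair, the two forming and breaking bonds have made 58% of their change in bond order on average. As to where the saddle point lies on the path, the blind forecast that the transition state would be early does not hold: this is a central transition state.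

The energies remain. For these, the level is ωB97M-V/def2-TZVP//B3LYP-D3(BJ)/def2-SVP in the gas phase and the energies are given in electronic energy, unless something else is named; a barrier is counted from the minimum at the reactant end of the path. Across the whole step the calculation gives a reaction energy of -44.1 kcal/mol in electronic energy between the minima at the two ends of the path at ωB97M-V/def2-TZVP//B3LYP-D3(BJ)/def2-SVP in the gas phase. The climb to the saddle point comes out as a 26.0 kcal/mol barrier in electronic energy above the minimum at the reactant end of the path at ωB97M-V/def2-TZVP//B3LYP-D3(BJ)/def2-SVP in the gas phase. Concerning that height, the blind forecast of 18.0 kcal/mol for the barrier in electronic energy above the minimum at the reactant end of the path at ωB97M-V/def2-TZVP//B3LYP-D3(BJ)/def2-SVP in the gas phase lies 8.0 kcal/mol under the calculated value.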